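`CC(C)(C)[CH:4]=[N+:1]=[N-:3].FC(F)(F)[C:7]#[CH:8]`

The ring in which the bonds change holds five atoms at the saddle point, C4, N1, N3, C8 and C7, and the reaction that assembles it is `CC(C)(C)[CH:4]=[N+:1]=[N-:3].FC(F)(F)[C:7]#[CH:8]>>CC(C)(C)[C@@H:4]1[N:1]=[N:3][CH:8]=[C:7]1C(F)(F)F`. Three of these atoms come from the diazo compound `CC(C)(C)[CH:4]=[N+:1]=[N-:3]`: the carbon C4, which carries one hydrogen and the tert-butyl group, then N1 and the terminal nitrogen N3. The other two come from the alkyne `[CH:8]#[C:7]C(F)(F)F`: C7, which carries the trifluoromethyl group, and C8, which carries the terminal hydrogen. As drawn, the diazo unit has a formal positive charge on N1 and a formal negative charge on N3, while the alkyne has no formal charges. The product `CC(C)(C)[C@@H]1N=NC=C1C(F)(F)F` has no formal charges. Both nitrogens remain in it, and every other atom of the two partners does too.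

Reading the labels across the arrow, C4 is now bonded to C7 and N3 to C8. C4-C7 forms, and N3-C8 forms in the same step. The step thus pairs the diazo carbon with the alkyne carbon that bears the trifluoromethyl group, and the terminal nitrogen with the alkyne carbon that bears hydrogen. C4-N1 drops to a single bond, and C7-C8 drops to a double bond. The drawing gives N1-N3 as a double bond on both sides of the arrow. The five-membered ring of the product runs from C4 through N1, N3, C8 and C7 back to C4, with its double bonds at N1-N3 and C7-C8. In the product, C4 has four different neighbours: its hydrogen, the tert-butyl group, N1 and C7. The tert-butyl group stays on C4 and the trifluoromethyl group on C7, outside the bonds that change. The drawings give connectivity and formal charges; the height of the barrier comes from the calculation. How high is the barrier to this step?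

Each number in a solvent rests on single points at the gas-phase geometries, in electronic energy at B3LYP-D3(BJ)/def2-SVP, and is set against the gas phase; the barrier is counted from the complex of the two partners; up to 0.5 kcal/mol counts as about the same. The calculation finds a barrier of 11.2 kcal/mol in the gas phase. For acetonitrile, the conductor-like model lowers the barrier by 0.3 kcal/mol; SMD lowers it by 0.5 kcal/mol: both count as about the same as in the gas phase. For toluene, the conductor-like model lowers the barrier by 0.1 kcal/mol; SMD lowers it by 0.1 kcal/mol: both count as about the same as in the gas phase. In the conductor-like model the barrier comes out about the same in acetonitrile and in toluene: 0.2 kcal/mol apart. The charges are IAO charges. The labelled atoms are, as drawn, the diazo carbon C4, its two nitrogens N1 and N3, and the alkyne carbons C7 and C8; at them C4-C7 and N3-C8 form, C4-N1 drops to a single bond and C7-C8 drops to a double bond. The labelled atoms bear 0.17 e less charge, whatever its sign, at the transition state than at the reactant end of the path. In every 100 steps computed alike whose labelled atoms bear over 0.10 e less charge, signs aside, at the transition state, acetonitrile in the conductor-like model lowers the barrier in 31, raises it in 33 and leaves it about the same in 36: this step belongs to the 36 with about the same barrier; in SMD acetonitrile leaves this step's barrier about the same.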